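Swap the ethyl group on one alkene carbon for a methoxy group: what happens to the barrier of this ring closure, and which new bond answers to the swap?

The ethyl member, as drawn: `CC(C)/[CH:3]=[S+:5]/[O-:8].CC/[CH:2]=[CH:9]\C>>CC[C@H:2]1[O:8][S:5][C@@H:3](C(C)C)[C@H:9]1C`. The methoxy member: `CC(C)/[CH:3]=[S+:5]/[O-:8].CO/[CH:2]=[CH:9]\C>>CO[C@@H:2]1[O:8][S:5][C@H:3](C(C)C)[C@@H:9]1C`. The sulfur partner is the same in both, `CC(C)/[CH:3]=[S+:5]/[O-:8]`, with C3 carrying the isopropyl group and double-bonded to S5, and S5 carrying O8. Reading the labels off: C3-C9 forms, O8-C2 forms, and a five-membered ring closes through C2, O8, S5, C3 and C9. C9-C2 drops to a single bond, and C3-S5 drops to a single bond. C9 carries the methyl group in both members. C2 carries the group that varies, so the change sits right on an atom that gains a bond. In the methoxy product C2 holds two oxygens, O8 and the methoxy one. C9, the atom that gains the other new bond, is the neighbour of C2, and C3 sits beyond C9.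

Open points for later me. How high is each barrier? Does the bond at C2 behave differently from the bond at C9? Where does the step end?

Energies now. What follows is electronic energy at ωB97M-V/def2-TZVP on geometries from B3LYP-D3(BJ)/def2-SVP in the gas phase, with each barrier counted from the separated molecules, wherever nothing else is named. Between the two members, going from the ethyl member to the methoxy member lowers the barrier in electronic energy above the separated molecules at ωB97M-V/def2-TZVP//B3LYP-D3(BJ)/def2-SVP in the gas phase by 3.9 kcal/mol, from 18.6 kcal/mol to 14.7 kcal/mol.

On to the transition states. The bond orders are of Wiberg's kind, in the IAO basis, at B3LYP-D3(BJ)/def2-SVP. Where on the path do they sit? The transition state is early in both members.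

Start with the bond on the changed carbon. How far has O8-C2 come in each member? The share of its change in bond order that O8-C2 has made at the transition state of the methoxy member, 22%, is smaller than that at the transition state of the ethyl member, 30%. And C3-C9, with its carbon next door to the change? The two members are about the same in the mean share of their change in bond order that the two forming bonds have made and the share of its change in bond order that C3-C9 has made, all at the transition state. Inside the methoxy member the two new bonds can be set side by side: at the transition state of the methoxy member, C3-C9 is further along than O8-C2.

How evenly do the two bonds change in each member? The synchronicity at the transition state of the ethyl member, 0.87, is larger than that at the transition state of the methoxy member, 0.69.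

Where does the step end? The reaction energy in electronic energy between the separate, relaxed molecules of the two sides at ωB97M-V/def2-TZVP//B3LYP-D3(BJ)/def2-SVP in the gas phase for the ethyl member, -37.4 kcal/mol, is higher than that for the methoxy member, -39.2 kcal/mol.

Back at the barriers once more, the barrier in electronic energy above the separated molecules at B3LYP-D3(BJ)/def2-SVP in the gas phase for the ethyl member, 7.4 kcal/mol, is higher than that for the methoxy member, 2.7 kcal/mol.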